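The bonds to make and break stand in the drawn reaction, `C1CO[B:8]([CH3:5])O1.N#Cc1cccc([C:1](=[O:4])[OH:6])c1>>[CH4:5].N#Cc1cccc([C:1]([O:4][B:8]2OCCO2)=[O:6])c1`. B8-O4 forms and C5-H6 forms, while B8-C5 breaks and H6-O6 breaks. At C1, O6-C1 rises to a double bond and C1-O4 drops to a single bond. B8 carries C5 on the left and O4 on the right, and H6 moves from O6 to C5, which leaves methane.

As drawn, from left to right, this step is a protonolysis of a carbon-boron bond by a carboxylic acid through a six-membered ring.

What remains open can be settled only with numbers. How high is the saddle point of this step? How far does that height move when the kind of energy, the level or the medium changes?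

The height needs a convention. Unless the sentence names something else, read every energy as electronic energy at ωB97M-V/def2-TZVP on geometries from B3LYP-D3(BJ)/def2-SVP in the gas phase and every barrier as measured from the separated molecules. On that footing the step faces a barrier of 26.2 kcal/mol in electronic energy above the separated molecules at ωB97M-V/def2-TZVP//B3LYP-D3(BJ)/def2-SVP in the gas phase.

What becomes of that figure when the vibrations of the nuclei enter? Zero-point energy is the vibrational energy that a molecule keeps even in its lowest vibrational state. Counting it, the step has a barrier of 24.4 kcal/mol in electronic energy with zero-point energy above the separated molecules at ωB97M-V/def2-TZVP//B3LYP-D3(BJ)/def2-SVP in the gas phase. Enthalpy is the next kind, and here the calculation arrives at a barrier of 23.7 kcal/mol in enthalpy above the separated molecules at ωB97M-V/def2-TZVP//B3LYP-D3(BJ)/def2-SVP in the gas phase. Free energy comes after that, with a barrier of 38.4 kcal/mol in free energy (harmonic, 1 atm) above the separated molecules at ωB97M-V/def2-TZVP//B3LYP-D3(BJ)/def2-SVP in the gas phase.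

How far does the treatment of low modes move this figure? The variant after Grimme comes to a barrier of 38.7 kcal/mol in free energy (low modes after Grimme, 1 atm) above the separated molecules at ωB97M-V/def2-TZVP//B3LYP-D3(BJ)/def2-SVP in the gas phase. The standard state is the last choice: the harmonic treatment yields a barrier of 36.5 kcal/mol in free energy (harmonic, 1 M) above the separated molecules at ωB97M-V/def2-TZVP//B3LYP-D3(BJ)/def2-SVP in the gas phase, and the treatment after Grimme yields a barrier of 36.8 kcal/mol in free energy (low modes after Grimme, 1 M) above the separated molecules at ωB97M-V/def2-TZVP//B3LYP-D3(BJ)/def2-SVP in the gas phase.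

Does the height stay put on the same geometries when the level is changed? Side by side, on the geometries optimised at B3LYP-D3(BJ)/def2-SVP, the saddle point's and those of the minima on both sides, the barrier in electronic energy above the separated molecules in the gas phase comes to 22.2 kcal/mol at B3LYP-D3(BJ)/def2-SVP, 25.3 kcal/mol at B3LYP-D3(BJ)/6-31G(d), 18.7 kcal/mol at PBE0-D3(BJ)/def2-SVP, 29.0 kcal/mol at ωB97X-D/def2-TZVP and 26.2 kcal/mol at ωB97M-V/def2-TZVP. Taken one at a time, going from B3LYP-D3(BJ)/def2-SVP to B3LYP-D3(BJ)/6-31G(d)//B3LYP-D3(BJ)/def2-SVP, in electronic energy in the gas phase, raises the barrier, counted from the separated molecules, by 3.1 kcal/mol. Going from B3LYP-D3(BJ)/def2-SVP to PBE0-D3(BJ)/def2-SVP//B3LYP-D3(BJ)/def2-SVP, in electronic energy in the gas phase, lowers the barrier, counted from the separated molecules, by 3.5 kcal/mol, and going from B3LYP-D3(BJ)/def2-SVP to ωB97X-D/def2-TZVP//B3LYP-D3(BJ)/def2-SVP, in electronic energy in the gas phase, raises the barrier, counted from the separated molecules, by 6.8 kcal/mol.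

What does a continuum around the molecules do to the height? The barrier, counted from the separated molecules, rises by 2.2 kcal/mol on the way from the gas phase into a conductor-like polarizable continuum model of acetonitrile, at B3LYP-D3(BJ)/def2-SVP, in electronic energy, and the barrier, counted from the separated molecules, rises by 1.6 kcal/mol on the way from the gas phase into the SMD (solvation model based on density) continuum model of acetonitrile, at B3LYP-D3(BJ)/def2-SVP, in electronic energy. For the second solvent, the barrier, counted from the separated molecules, rises by 1.3 kcal/mol on the way from the gas phase into a conductor-like polarizable continuum model of toluene, at B3LYP-D3(BJ)/def2-SVP, in electronic energy, and the barrier, counted from the separated molecules, moves by 1.0 kcal/mol on the way from the gas phase into the SMD (solvation model based on density) continuum model of toluene, at B3LYP-D3(BJ)/def2-SVP, in electronic energy: the two values count as about the same.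

Where does the step lead?

The step closes on a reaction energy of -10.8 kcal/mol in electronic energy between the minima at the two ends of the path at B3LYP-D3(BJ)/def2-SVP in the gas phase.

The same step shows a reaction energy of -11.0 kcal/mol in electronic energy between the minima at the two ends of the path at ωB97M-V/def2-TZVP//B3LYP-D3(BJ)/def2-SVP in the gas phase.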